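The forecaster thought first of the seven-membered ring and the sulfur atom in it. The step as drawn is `O=[S:2]1(=O)[CH2:1][CH:6]=[CH:4][CH:3]=[C:8](c2ccccn2)[CH2:5]1>>O=[S:2]=O.c1ccc([C:8](/[CH:3]=[CH:4]\[CH:6]=[CH2:1])=[CH2:5])nc1`. The step drawn here, read from left to right, is a cheletropic loss of sulfur dioxide from a 2,7-dihydrothiepine 1,1-dioxide to a hexa-1,3,5-triene whose middle double bond is cis along the chain. The reactant, `O=[S:2]1(=O)[CH2:1][CH:6]=[CH:4][CH:3]=[C:8](c2ccccn2)[CH2:5]1`, has seven ring atoms: S2, C1, C6, C4, C3, C8 and C5. S2 carries two oxygen atoms, and its two ring bonds run to the methylene carbons C1 and C5. Along the six-carbon stretch from C1 to C5, one drawn double bond joins C6 and C4, a second joins C3 and C8, and a single bond links C4 and C3. The pyridyl group stands on C8, the carbon next to C5. The product side holds two molecules, sulfur dioxide, `O=[S:2]=O`, and the triene `[CH2:1]=[CH:6]/[CH:4]=[CH:3]\[C:8](=[CH2:5])c1ccccn1`, which keeps the pyridyl group on C8. Two bonds break, C1-S2 and C5-S2. In the carbon chain, C1-C6 rises to a double bond, C6-C4 drops to a single bond, C4-C3 rises to a double bond, C3-C8 drops to a single bond, and C8-C5 rises to a double bond.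

The forecaster reasoned that the pyridyl group on C8 would matter for the timing. It argued that electron density would build up at C5 and C8 as C5-S2 stretched, and that this density would spread onto the pyridyl ring and the diene, but it was mistaken about C8 and the pyridyl ring: density released at C5 spreads by conjugation to C3 and C6, not to C8 or a group on it. The forecaster concluded that C5-S2 should be stretched further than C1-S2, and it inferred a length for each bond. The forecaster judged sulfur dioxide to be a good leaving fragment. It reasoned that the carbon framework would gain conjugation continuously along the path. Both bonds should then show moderate elongation at the transition state, short of near full separation, and the transition state should lie centrally on the path. The forecaster judged that a seven-membered ring of this kind should open more easily than its five-membered analogue, and it inferred a figure for the barrier from that comparison.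

Now the optimised structures, beginning with the bond at the unsubstituted methylene end. The calculation has C1-S2 at 1.85 Å at the reactant end of the path and then C1-S2 at 2.59 Å at the transition state. The forecast of 2.30 Å for C1-S2 is 0.29 Å shorter than the calculated value. On the other side of S2, the optimised structures have C5-S2 at 1.83 Å at the reactant end of the path and then C5-S2 at 2.17 Å at the transition state. The forecast of 2.48 Å for C5-S2 is 0.31 Å longer than the calculated value.

How far have the two bonds come? To answer in numbers, by bond order is meant the Wiberg bond order in the IAO basis, by charge the IAO charge. The two breaking bonds carry a C1-S2 bond order of 0.17 at the transition state and a C5-S2 bond order of 0.40. C1-S2 has covered 78% of the way to its product bond order, and C5-S2 has covered 51% of the way to its product bond order. The two breaking bonds have made 64% of their change in bond order on average, and the structure has a synchronicity of 0.79 at the transition state. The blind forecast that the transition state would be central does not hold: this is a late transition state. Along the path C1-S2 changes before C5-S2, and the path runs in one stage.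

The carbon chain can be read at the same point of the path. The three bonds drawn double in the triene show a C1-C6 bond order of 1.63 at the transition state, a C4-C3 bond order of 1.56 and a C8-C5 bond order of 1.36. The two bonds drawn single in the triene show a C6-C4 bond order of 1.27 and a C3-C8 bond order of 1.28. The departing sulfur atom has a charge of 1.91 e on S2 at the reactant end of the path and then a charge of 1.46 e on S2 at the transition state.

That leaves the energies of the step. Barriers are counted from the reactant at its lowest located minimum; unless something else is named they are given in electronic energy, in the gas phase, at B3LYP-D3(BJ)/def2-SVP. The balance between the two sides comes to a 19.1 kcal/mol reaction energy in electronic energy between the separate, relaxed molecules of the two sides at B3LYP-D3(BJ)/def2-SVP in the gas phase. For the climb, the same structures give a 32.1 kcal/mol barrier in electronic energy above the reactant at its lowest located minimum at M06-2X/6-31G(d)//B3LYP-D3(BJ)/def2-SVP in the gas phase. Next comes a 30.5 kcal/mol barrier in electronic energy above the reactant at its lowest located minimum at M06-2X/6-311+G(d,p)//B3LYP-D3(BJ)/def2-SVP in the gas phase. Then comes a 34.4 kcal/mol barrier in electronic energy above the reactant at its lowest located minimum at M06-2X/def2-TZVP//B3LYP-D3(BJ)/def2-SVP in the gas phase. Continuum media enter as shifts. Going from the gas phase to the SMD (solvation model based on density) continuum model of acetonitrile at B3LYP-D3(BJ)/def2-SVP, in electronic energy, raises the barrier, counted from the reactant at its lowest located minimum, by 1.2 kcal/mol. Going from the gas phase to the SMD (solvation model based on density) continuum model of toluene at B3LYP-D3(BJ)/def2-SVP, in electronic energy, moves the barrier, counted from the reactant at its lowest located minimum, by 0.6 kcal/mol, which counts as about the same. Last comes a 20.0 kcal/mol barrier in electronic energy above the reactant at its lowest located minimum at B3LYP-D3(BJ)/def2-SVP in the gas phase. The blind forecast of 27.0 kcal/mol for the barrier in electronic energy above the reactant at its lowest located minimum at B3LYP-D3(BJ)/def2-SVP in the gas phase lies 7.0 kcal/mol over the calculated value.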